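Question: how does the step `[CH:6]#[N+:9][O-:3].O=C1C=C(Br)C(=O)[CH:1]=[CH:8]1>>O=C1C=C(Br)C(=O)[C@H:1]2[O:3][N:9]=[CH:6][C@@H:8]12` run, from the structures at its reactant end to those at its product end?

Two bonds have to be made, C6-C8 and O3-C1, and none has to be broken outright. C6-N9 goes from a triple to a double bond, and C8-C1 drops to a single bond. The structures show where these atoms sit. In `[CH:6]#[N+:9][O-:3]` the chain runs from C6, which carries one hydrogen, through N9 to O3; N9 bears a formal positive charge and O3 a formal negative one. In `O=C1[CH:8]=[CH:1]C(=O)C(Br)=C1` C1 and C8 are neighbours in a six-membered ring, each with one hydrogen. The same ring holds two carbonyl groups and a second carbon-carbon double bond, which carries the bromine. The carbon-bromine bond and both carbon-oxygen double bonds are drawn alike on both sides. In `O=C1C(Br)=CC(=O)[C@@H:8]2[CH:6]=[N:9][O:3][C@H:1]12` the formal charges are gone and a five-membered ring shares one edge with the six-membered ring. The shared edge is C8-C1; the new ring runs on from C8 through C6 and N9 to O3 and back to C1.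

The step drawn here, read from left to right, is a 1,3-dipolar cycloaddition of a nitrile oxide to an alkene. Along the path the bonds change in one stage.

Unless something else is named, barriers are counted from the complex of the two partners and given in electronic energy, in the gas phase, at B3LYP-D3(BJ)/def2-SVP. By bond order is meant the Wiberg bond order in the IAO basis. The atoms to look at are C6, C8, O3 and C1: once 3% of the stretch of the path in which the bonds change lies behind, the electronic energy at B3LYP-D3(BJ)/def2-SVP in the gas phase has come to 6.6 kcal/mol above the complex of the two partners; C6-C8 measures 2.56 Å (bond order 0.06), O3-C1 measures 2.58 Å (0.05).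

Where on the path does the transition state lie? The transition state is reached at 35% of the stretch of the path in which the bonds change.

How high is the climb to it? The calculation gives a barrier that comes to 13.3 kcal/mol above the complex of the two partners, in electronic energy at B3LYP-D3(BJ)/def2-SVP in the gas phase. Beside it stands a barrier that comes to 16.3 kcal/mol above the complex of the two partners, in electronic energy at ωB97M-V/def2-TZVP//B3LYP-D3(BJ)/def2-SVP in the gas phase.

How far have C6-C8 and O3-C1, taken as a pair, come at the transition state? The two forming bonds have made 29% of their change in bond order at the transition state, on average: by that measure (under 40% early, over 60% late) it is early; where it lies on the way, in per cent of the stretch, is another measure.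

On the far side of the transition state, C6-C8 and O3-C1 are again the bonds to read: once 75% of the stretch of the path in which the bonds change lies behind, the electronic energy at B3LYP-D3(BJ)/def2-SVP in the gas phase has come to 6.9 kcal/mol below the complex of the two partners; C6-C8 measures 1.59 Å (bond order 0.88), O3-C1 measures 1.97 Å (0.60). The point at 75% of that stretch is not the path's end: its energy stands 19.6 kcal/mol above the minimum at the product end of the path. The step has a reaction energy of -26.5 kcal/mol between the minima at the two ends of the path, in electronic energy at B3LYP-D3(BJ)/def2-SVP in the gas phase. B3LYP-D3(BJ)/def2-SVP puts this step's reaction energy too high: on the same geometries ωB97M-V/def2-TZVP gives -35.3 kcal/mol.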